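What could the forecaster see, and what stayed hidden from it? Only the structures were in view: `N#Cc1ccc([N:6]=[N+:9]=[N-:8])cc1.C[C:7](C=O)=[CH2:4]>>C[C@@:7]1(C=O)[N:6](c2ccc(C#N)cc2)[N:9]=[N:8][CH2:4]1`. Every energy, length and bond order of the calculation stayed hidden.

As drawn, from left to right, this step is a 1,3-dipolar cycloaddition of an azide to an alkene.

Partner A is `N#Cc1ccc([N:6]=[N+:9]=[N-:8])cc1`, which bears N6, N8 and N9, and partner B is `[CH2:4]=[C:7](C)C=O`, which bears C4 and C7.

What do the drawings alone tell? In partner A, N6 is the nitrogen joined to the aryl ring, and that ring carries a cyano group. In partner B, C4 is the terminal methylene, while C7 bears a methyl group and the aldehyde group. Two bonds must form, N6-C7 and N8-C4, and a five-membered ring closes.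

From these structures the forecaster reasoned that N6 would be the nucleophilic end of the azide. It expected C4 to be the electrophilic end of the alkene. To the forecaster the drawn pairing of N6 with C7 would be electronically less favoured. It expected the cyano group to weaken the nucleophilicity of the azide further and to push the barrier up. The forecaster reasoned that N8-C4 would form at the accessible terminal methylene and would be the shorter of the two bonds at the transition state. It expected N6-C7 at the quaternary centre to stay long. The forecaster judged that both partners would be only mildly distorted, and that the transition state would be central.

What has to be known next is the height of the climb, and any such height needs a stated convention. The setting, unless another is named: enthalpy, ωB97M-V/def2-TZVP//B3LYP-D3(BJ)/def2-SVP, the gas phase, with a barrier measured from the separated molecules. How much does that height depend on the method, with the geometry held fixed? Keeping the structures of the saddle point and of the minima on both sides as B3LYP-D3(BJ)/def2-SVP gave them, the barrier in enthalpy above the separated molecules in the gas phase is 11.3 kcal/mol at B3LYP-D3(BJ)/def2-SVP, 20.7 kcal/mol at M06-2X/def2-TZVP, 15.5 kcal/mol at ωB97X-D/def2-SVP, 19.9 kcal/mol at ωB97X-D/def2-TZVP and 18.2 kcal/mol at ωB97M-V/def2-TZVP. The blind forecast of 19.5 kcal/mol for the barrier in enthalpy above the separated molecules at ωB97M-V/def2-TZVP//B3LYP-D3(BJ)/def2-SVP in the gas phase turned out 1.3 kcal/mol too high, which counts as a hit.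

And the step as a whole? The calculation arrives at a -24.0 kcal/mol reaction energy at ωB97M-V/def2-TZVP//B3LYP-D3(BJ)/def2-SVP in the gas phase, in enthalpy, between the separate, relaxed molecules of the two sides.

Is one saddle point really involved? The optimised structure has a single imaginary frequency of 392i cm-1. Does the path pause on its way to the ring? Along the path the bonds change in one stage.

Lengths come next. What does one new bond look like at both ends of the climb? The geometry brings N6-C7 measuring 1.48 Å at the product end of the path and N6-C7 measuring 2.24 Å at the transition state. The forecast of 2.45 Å for N6-C7 turned out 0.21 Å too long.

The remaining new bond sits at the methylene end. The same comparison gives N8-C4 measuring 1.47 Å at the product end of the path and N8-C4 measuring 1.98 Å at the transition state. The forecast of 2.05 Å for N8-C4 turned out 0.07 Å too long, which counts as a hit.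

Lengths need a second measure beside them. The bond orders are of Wiberg's kind, in the IAO basis and the charges are IAO charges, at B3LYP-D3(BJ)/def2-SVP. Has charge moved between the two molecules at the saddle point? Partner A has taken up 0.07 e of charge at the transition state, and partner B has given up 0.07 e of charge at the transition state.

The old bonds need a look as well. The calculation has N6-N9 with a bond order of 1.38 at the transition state, N9-N8 with a bond order of 2.05 and C7-C4 with a bond order of 1.42. The new bonds carry N6-C7 with a bond order of 0.26 and N8-C4 with a bond order of 0.46.

How far have they come? N6-C7 has made 28% of its change in bond order, and N8-C4 has made 46% of its change in bond order. On average the two forming bonds stand at 37% of their change in bond order.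

Where does that place the saddle point on the path? The blind forecast that the transition state would be central does not hold: the transition state is early.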